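Which bonds have to be made and broken in `C/[C:4](=[N:1]/[NH:2]N)[CH:9](C)C>>C[CH2:9]C.C[C-:4]=[N+:1]=[N:2]N`, and what is each molecule in this step?

In this step, as in every member of its class, a carbon-hydrogen bond forms, a carbon-carbon bond breaks, a hydrogen-nitrogen bond breaks and a nitrogen-nitrogen single bond becomes a double bond; the members are steps that start from one molecule, all from a public data set and recomputed here. For the class it counts which bonds change and which of them share an atom, nothing else in the molecule; no member has more than 10 non-hydrogen atoms.

The bond to be made is C9-H2, and the two to be broken are C9-C4 and N2-H2. In the reactant, H2 is bonded to N2, and C9 is bonded to C4. Let us read that reactant from one end to the other. It is a single open-chain molecule that holds a row of three nitrogen atoms. C4 is double-bonded to N1, N1 is singly bonded to N2, and N2 carries H2 and a terminal amino group. C4 also bears a methyl group and C9, and neither C4 nor N1 carries a hydrogen. C9 is the central carbon of an isopropyl group: it has one hydrogen of its own and two methyl groups. Two molecules stand on the product side. One is propane, where C9 bears the former H2 in the place of C4. In the other, N2-N1 rises to a double bond. As drawn, C4 now has a formal negative charge, N1 has a formal positive charge between two double bonds, and N2 bears the amino group and no hydrogen.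

B3LYP-D3(BJ)/def2-SVP, gas phase, for energies, geometries and harmonic frequencies alike; in this class one molecule passes through the saddle point, and both barriers count from the minimum at the reactant end of the path. The energy that vibrations keep at absolute zero, the zero-point energy, differs between starting point and saddle point: that difference is added to the electronic barrier. This step has an electronic barrier of 78.1 kcal/mol; with zero-point energy it stands at 72.0 kcal/mol: a correction of -6.1 kcal/mol. The class is counted over 51 steps: their median correction is -5.3 kcal/mol, and four in five of them fall between -6.0 kcal/mol and -4.7 kcal/mol; the step told here lies under that range. An estimate for a further step of the class: its electronic barrier with 5.3 kcal/mol taken off, give or take 0.7 kcal/mol; at least four counted steps in five bear that out. For this step the median correction gives 72.8 kcal/mol, the computed barrier 72.0 kcal/mol: a gap of 0.8 kcal/mol, outside the margin. B3LYP-D3(BJ)/def2-SVP puts this step's electronic barrier too low: on the same geometries ωB97M-V/def2-TZVP gives 85.3 kcal/mol.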